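We begin at the drawing: `n1(c2c(ccc(N3C[C@@H:4]4CC[C@H]3[CH2:7][N:2]4[C:5](=[O:1])[c:3]3[cH:6]snn3)n2)n(c1=O)CC(C)(C)C)C`. From the methyl on the cyclic urea we pass the neopentyl group on its other nitrogen, cross the fused pyridine ring, and enter the cage through the nitrogen attached to that ring. On the far side of the cage sits N2, bonded to the bridgehead C4, the methylene C7 and the carbonyl carbon C5. C5 carries O1 and reaches the thiadiazole ring through C3, and the bond we watch is C5-N2. What happens here is a rotation about the carbon-nitrogen bond of a tertiary amide. We follow the carbonyl as it swings from one minimum to the other. The neural network potential OrbMol v2 provided both geometries and energies.

The forecaster reasoned that the barrier came mainly from losing the donation of the N2 lone pair into the carbonyl. The electron-poor thiadiazole made the carbonyl a stronger acceptor, which pushed the barrier up, but its own conjugation with the carbonyl competed with the nitrogen and survived the twist, which pulled the barrier down, and the ring nitrogen beside C3 perhaps added some repulsion with O1 or the lone pair in the saddle point. The cage pinched the angle at N2 and let it pyramidalise cheaply, which left the ground state a little less planar and the twisted form easier to reach, while the gas phase gave the polar ground state no extra stabilisation. On these grounds the forecaster placed the barrier below that of a simple dialkyl amide, in the usual gas-phase range for aryl-type amides. C4 was a branched bridgehead and C7 a plain methylene, and the forecaster judged that C4 beside the small O1, with C7 beside the heteroaryl ring, made the start probably the lower rotamer, with a slightly larger climb from it. At the transition state the forecaster pictured a pyramidal nitrogen with its lone pair out of conjugation and C5-N2 stretched to a near single bond.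

Now we turn to the calculation. The potential imitates ωB97M-V in def2-TZVPD. We write the energies on the board. The zero is the first minimum, with gas-phase electronic energy, if nothing else is said. We find a 19.2 kcal/mol barrier in electronic energy. A single starting conformer underlies the barrier. The guess of 15.5 kcal/mol for the barrier in electronic energy was 3.7 kcal/mol too low. Beside it we write 18.6 kcal/mol as the free energy of activation at 298 K (Grimme's treatment of low modes). End minus start is 0.3 kcal/mol in electronic energy, too little to call one the lower. In free energy at 298 K the end lies at -0.2 kcal/mol against the start.

Next we draw the geometries. The side of O1 is held by C4 in the first minimum and by C7 in the second minimum. At the saddle point C4 and C7 straddle the carbonyl plane and lean toward O1. In the first minimum the dihedral angle O1-C5-N2-C7 is about 165°, at the transition state 68°, in the second minimum about 5°. The dihedral angle O1-C5-N2-C4 passes from about 0° through -63° in the transition structure to about -170°. C5-N2 passes from 1.35 Å in the first minimum to 1.42 Å in the transition structure and to 1.35 Å in the second minimum. On the axis at the transition state the forecaster offered 1.45 Å, which is 0.03 Å too long. At the saddle point the total of the bond angles around N2 comes to about 340°; it is 358° in the first minimum and 360° in the second minimum. In the first minimum C5-O1 is 1.22 Å, at the saddle point 1.21 Å, in the second minimum 1.22 Å. C5-C3 stands at 1.49 Å at the saddle, against 1.50 Å in the first minimum and 1.50 Å in the second minimum. The group joined through C5-C3 turns as well. In the first minimum the twist about C5-C3 (zero when flat) is about 20°, at the saddle point about 0°, in the second minimum about 20°. Only one of the two ways over the top was followed.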